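The question: what is the barrier of `CO[C:4]1=[N:1][C@@H:9](C)[CH2:2]1>>CO[C:4](/[N:1]=[CH:9]/C)=[CH2:2]`, and which number does that word name? C4 carries the methoxy group and is double-bonded to N1. C9, next to N1, carries a methyl group and one hydrogen. C2 is a methylene group bonded to both C4 and C9. The reactant is a ring of four atoms. Reading the two sides, C2-C9 breaks, C2-C4 rises to a double bond, N1-C9 rises to a double bond and C4-N1 drops to a single bond.

As drawn, from left to right, this step is a four-electron ring opening of a 1-azetine.

From the structures one would expect the opening of the four-membered ring to release energy. The forecaster reasoned that the product would gain conjugation between the methoxy-bearing alkene and the imine. It thought the methyl on C9 would further stabilise the new imine carbon. The forecaster concluded that the opening should run clearly downhill. The forecaster reasoned that the cost of stretching C2-C9 would govern the barrier. It expected the oxygen to stabilise partial positive character at C4 in the transition state. The forecaster thought that the ring nitrogen would ease the process as well.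

For the numbers that come next, unless something else is named, an energy here is an electronic energy at ωB97M-V/def2-TZVP on geometries from B3LYP-D3(BJ)/def2-SVP in the gas phase, and a barrier is counted from the reactant at its lowest located minimum. The climb comes out as a barrier of 37.8 kcal/mol in electronic energy above the reactant at its lowest located minimum at ωB97M-V/def2-TZVP//B3LYP-D3(BJ)/def2-SVP in the gas phase. The blind forecast of 31.0 kcal/mol for the barrier in electronic energy above the reactant at its lowest located minimum at ωB97M-V/def2-TZVP//B3LYP-D3(BJ)/def2-SVP in the gas phase came out 6.8 kcal/mol too low.

The same structures can be taken to other levels of theory. The barrier in electronic energy above the reactant at its lowest located minimum in the gas phase, always with the saddle point and the minima on both sides as optimised at B3LYP-D3(BJ)/def2-SVP, comes to 34.2 kcal/mol at B3LYP-D3(BJ)/def2-SVP, 35.3 kcal/mol at B3LYP/6-31G(d), 38.0 kcal/mol at M06-2X/6-311+G(d,p), 39.1 kcal/mol at ωB97X-D/6-311+G(d,p) and 37.8 kcal/mol at ωB97M-V/def2-TZVP. Each of these can also be set beside the level of the geometry. Set against B3LYP-D3(BJ)/def2-SVP, B3LYP/6-31G(d)//B3LYP-D3(BJ)/def2-SVP raises the barrier, counted from the reactant at its lowest located minimum, by 1.1 kcal/mol, both in electronic energy in the gas phase. Likewise, set against B3LYP-D3(BJ)/def2-SVP, M06-2X/6-311+G(d,p)//B3LYP-D3(BJ)/def2-SVP raises the barrier, counted from the reactant at its lowest located minimum, by 3.8 kcal/mol, both in electronic energy in the gas phase. In the same way, set against B3LYP-D3(BJ)/def2-SVP, ωB97X-D/6-311+G(d,p)//B3LYP-D3(BJ)/def2-SVP raises the barrier, counted from the reactant at its lowest located minimum, by 4.9 kcal/mol, both in electronic energy in the gas phase.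

Last among the variations comes the continuum solvent, with two models for each of two solvents. Going from the gas phase to a conductor-like polarizable continuum model of acetonitrile at B3LYP-D3(BJ)/def2-SVP, in electronic energy, moves the barrier, counted from the reactant at its lowest located minimum, by 0.4 kcal/mol, which counts as about the same, while going from the gas phase to the SMD (solvation model based on density) continuum model of acetonitrile at B3LYP-D3(BJ)/def2-SVP, in electronic energy, raises the barrier, counted from the reactant at its lowest located minimum, by 1.2 kcal/mol. Going from the gas phase to a conductor-like polarizable continuum model of toluene at B3LYP-D3(BJ)/def2-SVP, in electronic energy, moves the barrier, counted from the reactant at its lowest located minimum, by 0.2 kcal/mol, which counts as about the same, while going from the gas phase to the SMD (solvation model based on density) continuum model of toluene at B3LYP-D3(BJ)/def2-SVP, in electronic energy, moves the barrier, counted from the reactant at its lowest located minimum, by 0.9 kcal/mol, which counts as about the same.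

What remains is where the step leads, the open chain `C=C(/N=C/C)OC`. The calculation gives a reaction energy in electronic energy between the minima at the two ends of the path at ωB97M-V/def2-TZVP//B3LYP-D3(BJ)/def2-SVP in the gas phase that comes to 7.0 kcal/mol. Beside it stands a reaction energy in electronic energy between the minima at the two ends of the path at B3LYP-D3(BJ)/def2-SVP in the gas phase that comes to 2.2 kcal/mol. A further entry for this step is a reaction energy in electronic energy between the separate, relaxed molecules of the two sides at ωB97M-V/def2-TZVP//B3LYP-D3(BJ)/def2-SVP in the gas phase that comes to 3.8 kcal/mol. As to the overall balance, the blind forecast of -18.0 kcal/mol for the reaction energy in electronic energy between the separate, relaxed molecules of the two sides at ωB97M-V/def2-TZVP//B3LYP-D3(BJ)/def2-SVP in the gas phase came out 21.8 kcal/mol too low.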